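The forecaster could see the two drawn structures, the list of bonds that change, and the level and medium of the calculation; it could see no energy, no length and no bond order. The reactant is `NC([CH:3]=[O:5])[CH:9](N)[OH:6]` and the product is `NC([CH2:3][OH:5])[C:9](N)=[O:6]`. In the reactant C9 bears an amino group, the hydrogen H9 and the hydroxyl oxygen O6, which holds H6, while C3 is the carbon of an aldehyde group whose oxygen is O5. Between the two pictures four bonds to hydrogen change. C9-H9 breaks and C3-H9 forms. O6-H6 breaks and O5-H6 forms. In the drawn structures C9-O6 rises to a double bond and C3-O5 drops to a single bond. The product has an amide group at C9 and a primary alcohol at C3.

The forecaster reasoned that H9 would leave C9 as a hydride for the aldehyde carbon, and that H6 would go as a proton from one oxygen to the other. It reasoned that each transfer should need the other, so that both hydrogens would move in a single transition state. The forecaster judged the amide group to be the better arrangement, since the nitrogen lone pair on C9 could spread into the new carbonyl group. From that driving force it expected an early transition state. The forecaster held that a hydride shift between neutral carbons should be costly, and that the amino group and the carbonyl group would ease that cost but should leave some of it standing. The proton transfer was expected to be the easier of the two, with the hydroxyl bond somewhat stretched and the new bond from carbon to hydrogen expected to be still long.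

In the calculated saddle point the reacting atoms form a ring of six atoms. The geometry there has C3-H9 at 1.44 Å and O5-H6 at 1.75 Å and C9-H9 at 1.56 Å and O6-H6 at 1.01 Å at the transition state. For what follows, the bond orders are of Wiberg's kind, in the IAO basis and the charges are IAO charges, at B3LYP-D3(BJ)/def2-SVP on the data set's geometries. On the hydrogen H9: C9-H9 has made 61% of its change in bond order at the transition state, and C3-H9 has made 49% of its change in bond order. On the hydrogen H6: O6-H6 has made 12% of its change in bond order, and O5-H6 has made 11% of its change in bond order. The two bonds that break can be set side by side: the bond order of O6-H6 at the transition state, 0.72, is larger than that of C9-H9, 0.36. For the four bonds as a group, the four forming and breaking bonds have made 33% of their change in bond order on average at the transition state. The calculation puts a charge of -0.03 e on H9 and a charge of 0.35 e on H6.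

The remaining question is how high the saddle point stands. In this text energies are given in electronic energy at B3LYP-D3/TZVP in the gas phase, unless something else is named, and a barrier is counted from the reactant as the data set optimised it on its own. The energies are the RGD1 data set's own, at B3LYP-D3/TZVP; the set assigned the saddle point to this reaction with a trained classifier and reports no path followed from it at a DFT level; bond orders and charges are ours, at B3LYP-D3(BJ)/def2-SVP on the data set's geometries. The calculation gives a 46.1 kcal/mol barrier in electronic energy at B3LYP-D3/TZVP in the gas phase (above the reactant as the data set optimised it on its own). For the two sides it gives a reaction energy of -21.9 kcal/mol in electronic energy at B3LYP-D3/TZVP in the gas phase (between the molecules of the two sides, each as the data set optimised it on its own). The back reaction has a reverse barrier of 68.0 kcal/mol in electronic energy at B3LYP-D3/TZVP in the gas phase (above the product as the data set optimised it on its own).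

The verdicts come item by item. On the energy: the blind forecast of 38.0 kcal/mol for the barrier in electronic energy at B3LYP-D3/TZVP in the gas phase (above the reactant as the data set optimised it on its own) came out 8.1 kcal/mol too low. On the new bond to carbon: the blind forecast of 1.40 Å for C3-H9 at the transition state came out 0.04 Å too short, which counts as a hit. On the hydroxyl bond: the forecast of 1.15 Å for O6-H6 came out 0.14 Å too long, which counts as a hit. On the position of the saddle point: the blind forecast that the transition state would be early holds: the saddle point is early.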